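In `[O:3]=[C:6]1[CH:4]=[C:5](c2ccccc2)[O:2][C:8]1=[O:9]` a phenyl group is attached to C5, which carries a double bond to C4 and a single bond to the ring oxygen O2. The ring has five members. C4 bears the only hydrogen of the ring and is joined to C6, a ketone carbon that carries O3. C6 is also bonded to C8, which carries O9 and is bonded to O2. The two carbonyl groups of the ring are neighbours. The step breaks two bonds, O2-C8 and C8-C6, and C8 leaves with O9 as carbon monoxide, `[C-]#[O+]`. O2-C5 rises to a double bond, C6-C4 rises to a double bond, C8-O9 rises to a triple bond, and C4-C5 drops to a single bond. What remains is the ketene `O=C=CC(=O)c1ccccc1`, with the phenyl group on its ketone carbon.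

The forecaster reasoned that the loss of two sigma bonds would be offset by the new pi bond of the ketene and the triple-bond character of carbon monoxide. It expected the phenyl group to stabilise both the transition state and the product through conjugation. The forecaster assumed that the repulsion between the adjacent carbonyl groups would disappear. It judged that these compensating effects would fix the height of the barrier. It expected the fragmentation to be uphill in electronic energy, since a ketene and carbon monoxide would be an electron-poor pair beside the conjugated cyclic dione.

Throughout, barriers are counted from the reactant at its lowest located minimum; unless something else is named they are given in electronic energy, in the gas phase, at ωB97M-V/def2-TZVP//B3LYP-D3(BJ)/def2-SVP. The saddle point for the loss of carbon monoxide stands at a barrier of 28.3 kcal/mol in electronic energy above the reactant at its lowest located minimum at ωB97M-V/def2-TZVP//B3LYP-D3(BJ)/def2-SVP in the gas phase. The blind forecast of 32.0 kcal/mol for the barrier in electronic energy above the reactant at its lowest located minimum at ωB97M-V/def2-TZVP//B3LYP-D3(BJ)/def2-SVP in the gas phase lies 3.7 kcal/mol over the calculated value. With zero-point energy included, the climb comes to a barrier of 25.5 kcal/mol in electronic energy with zero-point energy above the reactant at its lowest located minimum at ωB97M-V/def2-TZVP//B3LYP-D3(BJ)/def2-SVP in the gas phase. The enthalpy of activation is the difference in enthalpy between the saddle point and the reactant, which adds thermal energy and the pressure-volume term to the zero-point-corrected energy. For this step the calculation arrives at a barrier of 26.2 kcal/mol in enthalpy above the reactant at its lowest located minimum at ωB97M-V/def2-TZVP//B3LYP-D3(BJ)/def2-SVP in the gas phase. The harmonic treatment of free energy yields a barrier of 24.0 kcal/mol in free energy (harmonic, 1 atm) above the reactant at its lowest located minimum at ωB97M-V/def2-TZVP//B3LYP-D3(BJ)/def2-SVP in the gas phase. Treating the low modes after Grimme yields a barrier of 24.5 kcal/mol in free energy (low modes after Grimme, 1 atm) above the reactant at its lowest located minimum at ωB97M-V/def2-TZVP//B3LYP-D3(BJ)/def2-SVP in the gas phase. Changing the standard state gives a barrier of 24.0 kcal/mol in free energy (harmonic, 1 M) above the reactant at its lowest located minimum at ωB97M-V/def2-TZVP//B3LYP-D3(BJ)/def2-SVP in the gas phase, and with the Grimme treatment a barrier of 24.5 kcal/mol in free energy (low modes after Grimme, 1 M) above the reactant at its lowest located minimum at ωB97M-V/def2-TZVP//B3LYP-D3(BJ)/def2-SVP in the gas phase.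

There remains the energy of the whole fragmentation, from the ring to the two separate products. The step carries a reaction energy of 14.5 kcal/mol in electronic energy between the separate, relaxed molecules of the two sides at ωB97M-V/def2-TZVP//B3LYP-D3(BJ)/def2-SVP in the gas phase. The blind forecast of 8.0 kcal/mol for the reaction energy in electronic energy between the separate, relaxed molecules of the two sides at ωB97M-V/def2-TZVP//B3LYP-D3(BJ)/def2-SVP in the gas phase lies 6.5 kcal/mol under the calculated value.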